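How close can someone come to this barrier and these bond lengths from the structures alone?

Let us begin with what the forecaster could see: the structures, the bonds that change, and what was asked. It could see no number of the calculation. Here is the step as drawn: `[N:5](C)(C)[C@@H](c1ccnc2c1cc(OC)cc2)c1n(C(C)(C)C)nnn1.c1(F)ccc([CH2:1][Br:3])cc1>>CC(n1nnnc1[C@H](c1c2c(ncc1)ccc(OC)c2)[N+:5](C)(C)[CH2:1]c1ccc(F)cc1)(C)C.[Br-:3]`.

The step is a substitution of halide by a tertiary amine.

Read the drawing slowly. In the substrate, N5 carries two methyl groups and one further carbon. That carbon bears a tetrazole ring with a tert-butyl group, and also a fused pair of rings with a methoxy group. In the fluorobenzyl bromide, C1 is a methylene carbon between Br3 and a ring with a para fluorine. In the products, N5 carries four carbons and a positive charge, and Br3 is a bromide ion. N5-C1 forms and C1-Br3 breaks.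

The forecaster reasoned that two neutral partners must separate charge here, and it thought this would be costly. It expected the ring beside C1 to ease the barrier. It expected the para fluorine to matter very little. The forecaster judged N5 a poor nucleophile, since the two rings near it should withdraw electrons and hinder its approach to C1. It expected the partners to lose some attraction at the saddle point, and it thought contacts to the departing bromide would give some back. The forecaster concluded with a single figure for the barrier.

For the geometry, the forecaster pictured C1-Br3 stretched well beyond its normal length. It expected the character of C1 and the groups around N5 to keep N5-C1 long beside a finished bond.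

Now we can turn to the calculation.

A neural network potential named OrbMol v2 yielded structures and energies.

Gas-phase electronic energy is meant, measured from the partners' complex, save where noted.

For this step the computation shows a barrier that comes to 29.2 kcal/mol. The barrier belongs to one starting conformer.

The blind guess of 24.0 kcal/mol for the barrier ended up 5.2 kcal/mol too low.

Next, let us ask how far each bond has changed.

GFN2-xTB yielded charges and Wiberg bond orders.

The saddle point shows a bond order of 0.35 for N5-C1 at the saddle point, beside a bond order of 0.44 for C1-Br3.

Now look at where the charge sits: the substrate has given up charge at the saddle point, and the fluorobenzyl bromide has taken up charge at the saddle point.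

Then come the lengths, taking the bromine side first. The reactant picture has C1-Br3 measuring 1.97 Å at the path's reactant end. The saddle point has C1-Br3 measuring 2.62 Å in the transition structure.

The forecast of 2.50 Å for C1-Br3 lay 0.12 Å too short.

On the nitrogen side, the product picture has an N5-C1 length of 1.53 Å in the path's last minimum. The saddle point has N5-C1 measuring 2.01 Å in the transition structure.

The guess of 2.10 Å for N5-C1 came out 0.09 Å too long. The potential mimics ωB97M-V/def2-TZVPD.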